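`CC(=O)[C@@H]1[NH:9][CH2:8]1`

Question: how high is the barrier for moving H8 from C8 to N9 in `CC(=O)[C@H]1CN1`, and what does its class of reactions say beforehand?

How far can a class's median stand in for one of its members? The answer starts from the structures and reaches the class only after the case itself has been laid out.

The reactant `CC(=O)[C@@H]1[NH:9][CH2:8]1` holds a ring of three atoms: the carbon that bears the acetyl group, the nitrogen N9 and the carbon C8. N9 carries one hydrogen and C8 carries H8. In the product `CC(=O)[C@@H]1[NH2+:9][CH-:8]1` the ring is still there, but the former H8 now sits on N9. N9 is drawn with a positive formal charge and C8 with a negative one. Two bonds change: N9-H8 forms, and C8-H8 breaks. C8 and N9 are direct neighbours in the ring, so the hydrogen moves between adjacent atoms. At the transition state the reacting atoms C8, H8 and N9 form a ring of three atoms.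

What does this shift cost? On the convention for the energies, barriers are counted from the minimum at the reactant end of the path; unless something else is named they are given in electronic energy, in the gas phase, at ωB97M-V/def2-TZVP//B3LYP-D3(BJ)/def2-SVP. For this reaction the calculation finds a barrier of 68.0 kcal/mol in electronic energy above the minimum at the reactant end of the path at ωB97M-V/def2-TZVP//B3LYP-D3(BJ)/def2-SVP in the gas phase. Where does the charge-separated product lie? The two ends of the path are separated by a reaction energy of 50.0 kcal/mol in electronic energy between the minima at the two ends of the path at ωB97M-V/def2-TZVP//B3LYP-D3(BJ)/def2-SVP in the gas phase. As for the place of the top along the path, the saddle point is central.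

Now the class. What do the members share?

The members of the class share this much: N9-H8 forms, and C8-H8 breaks, from one reactant molecule, in the data set of Grambow, Pattanaik and Green, computed anew at B3LYP-D3(BJ)/def2-SVP. Nothing else is shared by rule. The numbers of the class are counted over 52 of the reactions of this class from the data set of Grambow, Pattanaik and Green that we have computed anew, drawn by lot, each with a path of our own that joins its two ends.

The anchor is a median barrier of the class of 69.9 kcal/mol in electronic energy above the minimum at the reactant end of the path. Toward the bottom of the distribution stands a 10th-percentile barrier of the class of 63.2 kcal/mol. The median is a number of the distribution and is not this reaction's barrier.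

What comes out when the card is asked about this reaction with the reaction itself set aside? In that test, the class card's estimate of 70.0 kcal/mol for the barrier in electronic energy above the minimum at the reactant end of the path at ωB97M-V/def2-TZVP//B3LYP-D3(BJ)/def2-SVP in the gas phase, made without this reaction, came out 2.0 kcal/mol too high. How good is such an estimate across the card? The leave-one-out check yields a mean absolute error of 6.9 kcal/mol for the card's own estimate of the barrier in electronic energy (the median of the other members), each member left out in turn. In the same check, for 13% of the members the left-out estimate lies within two kcal/mol of the calculated barrier.

The lengths remain. How long is the forming bond at the saddle points counted on the card? They show a median N9-H8 length of 1.18 Å at the transition states of the class, framed by a 10th-percentile N9-H8 length of 1.15 Å and a 90th-percentile N9-H8 length of 1.27 Å. For the forming bond of this reaction, the class card's estimate of 1.18 Å for N9-H8 at the transition state, made without this reaction, came out 0.01 Å too long. For the breaking bond, the class card's estimate of 1.39 Å for C8-H8 at the transition state, made without this reaction, came out 0.01 Å too long. The optimised saddle point of this reaction has lengths of 1.17 Å for N9-H8 and 1.38 Å for C8-H8 at the transition state.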